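`F/[CH:4]=[CH:6]/[CH:5]=[CH2:2].C[C:3](C)=[CH:7]C(=O)C(F)(F)F`

Notes to self, ring before anything else. The ring where the bonds change has six atoms, in the order C2, C5, C6, C4, C7, C3. The step as drawn: `F/[CH:4]=[CH:6]/[CH:5]=[CH2:2].C[C:3](C)=[CH:7]C(=O)C(F)(F)F>>C[C:3]1(C)[CH2:2][CH:5]=[CH:6][C@@H:4](F)[C@@H:7]1C(=O)C(F)(F)F`. The step drawn here, read from left to right, is a Diels-Alder reaction. Partner A is `[CH2:2]=[CH:5]/[CH:6]=[CH:4]/F`, which bears C2, C4, C5 and C6, and partner B is `C[C:3](C)=[CH:7]C(=O)C(F)(F)F`, which bears C3 and C7.

Reading the drawing: C2-C3 and C4-C7 are the two new bonds. C5-C6 rises to a double bond. C2-C5 drops to a single bond, and C6-C4 drops to a single bond, and C3-C7 drops to a single bond. Now the groups. C4 carries the fluorine and C2 is a methylene end. C3 carries two methyl groups, and C7 carries the trifluoroacetyl group.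

Open questions: do the two new bonds grow at one pace? Which one has come further at the transition state, and where does that point lie between the two ends of the path?

The optimised exo transition state has C2-C3 at 2.01 Å and C4-C7 at 2.62 Å at the transition state. For scale, the product has C2-C3 measuring 1.54 Å at the product end of the path and C4-C7 measuring 1.54 Å. The saddle point has a single imaginary frequency of 471i cm-1, and C2-C3 makes up 90% of the stretching of the two forming bonds in the imaginary mode.

On to bond orders: the bond orders are of Wiberg's kind, in the IAO basis, at B3LYP-D3(BJ)/def2-SVP. At the transition state, C2-C3 is further along than C4-C7. In numbers, C2-C3 stands at 50% of its change in bond order at the transition state, while C4-C7 stands at 21% of its change in bond order. Along the path C2-C3 changes before C4-C7. Along the path the bonds change in one stage. As for the position on the path, the transition state is early, and the two forming bonds have made 36% of their change in bond order on average at the transition state.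

Which orbital pairing of the two partners has the narrower gap? The gap from the HOMO of partner B to the LUMO of partner A at B3LYP-D3(BJ)/def2-SVP, 6.5 eV, is larger than the gap from the HOMO of partner A to the LUMO of partner B at B3LYP-D3(BJ)/def2-SVP, 4.2 eV.

Energies from here on: unless something else is named, barriers are counted from the separated molecules and given in free energy (harmonic, 1 atm), in the gas phase, at ωB97M-V/def2-TZVP//B3LYP-D3(BJ)/def2-SVP. What does it cost to bend each partner into shape? The electronic distortion energy of partner A at B3LYP-D3(BJ)/def2-SVP in the gas phase, 18.6 kcal/mol, and that of partner B, 19.4 kcal/mol, are about the same. Set against that cost is an electronic interaction energy of -25.2 kcal/mol between the two distorted partners at the transition state at B3LYP-D3(BJ)/def2-SVP in the gas phase.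

How high is the climb? The calculation gives a barrier of 37.1 kcal/mol in free energy (harmonic, 1 atm) above the separated molecules at ωB97M-V/def2-TZVP//B3LYP-D3(BJ)/def2-SVP in the gas phase. And where does the step end? It ends with a -21.3 kcal/mol reaction energy in free energy (harmonic, 1 atm) between the separate, relaxed molecules of the two sides at ωB97M-V/def2-TZVP//B3LYP-D3(BJ)/def2-SVP in the gas phase.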